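`C[C:2]([CH3:7])=[C:6](C)[C:1](c1ccc(C#N)cc1)=[O:8]>>C[C:2](=[CH2:7])/[C:6](C)=[C:1](/c1ccc(C#N)cc1)[OH:8]`

`C[C:2]([CH3:7])=[C:6](C)[C:1](c1c(F)c(F)c(F)c(F)c1F)=[O:8]>>C[C:2](=[CH2:7])/[C:6](C)=[C:1](/c1c(F)c(F)c(F)c(F)c1F)[OH:8]`

The pair shown is made of two reactions of a single class: each time, from left to right as drawn, a [1,5] sigmatropic shift of hydrogen from a methyl group, cis to the carbonyl group, to the oxygen of an enone or enal, giving a dienol.

Both reactions share one skeleton: C1 carries the oxygen O8 and is bonded to C6, C6 carries a methyl group and is bonded to C2, and C2 carries the methyl carbon C7, with its hydrogen H7, and one further methyl group. On the left-hand side of each reaction stands the ketone: C1 is double-bonded to O8, C6 is double-bonded to C2, and C7 is a methyl carbon holding H7. On the right-hand side stands the dienol, in which O8 holds the former H7 as a hydroxyl group and C7 is a methylene end. H7-O8 is the new bond, and H7-C7 is lost. C7-C2 rises to a double bond, and so does C6-C1. C2-C6 drops to a single bond, and C1-O8 drops to a single bond. The one group changed is the ring on C1: a 4-cyanophenyl group in the 4-cyanophenyl member, a pentafluorophenyl group in the pentafluorophenyl member. On both sides of each reaction that ring sits directly on C1, an atom whose bonds change. In the 4-cyanophenyl member the cyano group stands on the ring carbon opposite the attachment point, further off from C1. In the pentafluorophenyl member the five other ring carbons each carry one fluorine atom.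

A reaction energy is, for both members, the difference between the reactant and the product, each at its lowest located minimum, left-hand side subtracted from right-hand side; reaction energies are ranked with their signs, the more negative being the lower, and not ranked at 1.0 kcal/mol or less apart; what is compared throughout is the electronic reaction energy in the gas phase; the structures of reactants and products were optimised once, at B3LYP-D3(BJ)/def2-SVP, and both levels use them.

The 4-cyanophenyl member has a reaction energy of 10.8 kcal/mol at B3LYP/def2-SVP, the pentafluorophenyl member one of 9.4 kcal/mol: a difference of 1.4 kcal/mol, and the pentafluorophenyl member lies lower.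

Taken at B3LYP-D3(BJ)/def2-SVP, the reaction energy is 10.5 kcal/mol in the 4-cyanophenyl member's case and 9.1 kcal/mol in the pentafluorophenyl member's: a difference of 1.4 kcal/mol, and the pentafluorophenyl member lies lower.

The difference, the pentafluorophenyl member's reaction energy less the 4-cyanophenyl member's, is itself a reaction energy: that of a formal exchange, the pentafluorophenyl member's reaction run forwards and the 4-cyanophenyl member's run backwards.

The shifts from B3LYP/def2-SVP to B3LYP-D3(BJ)/def2-SVP are -0.3 kcal/mol (the 4-cyanophenyl member) and -0.3 kcal/mol (the pentafluorophenyl member): the difference stays at -1.4 kcal/mol, the same to the tenth.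

From 120 reactions of this class 148 pairs were formed and counted: 0.3 kcal/mol is the median size of a difference's change, 0.3 kcal/mol that of a reaction energy's shift; in eight pairs out of ten the change is 0.9 kcal/mol or less; ranking is possible at B3LYP/def2-SVP for 95 pairs: at B3LYP-D3(BJ)/def2-SVP the ranking comes out the same in 77, opposite in none, too close to call in 18; this pair is one of the pairs counted for the class.

Looking ahead to the next pair of this class, take the difference as it stands at B3LYP/def2-SVP and use that value at B3LYP-D3(BJ)/def2-SVP: eight pairs out of ten stay within 0.9 kcal/mol; the lower member stays the lower in 77 of 95 pairs that can be ranked; for a single reaction energy the median shift, 0.3 kcal/mol, is not above the 0.3 kcal/mol by which a difference changes; what is measured is the change of level, not the error of either level.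

In this pair the difference is the same to the tenth at both settings, within the rule's 0.9 kcal/mol; the pentafluorophenyl member stays the lower member, at B3LYP/def2-SVP and at B3LYP-D3(BJ)/def2-SVP.

How often such an estimate holds was counted on some computed cases of the class; for further cases it may hold less often.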